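Faced with `Cc1ccc([N:5]=[N+:6]=[N-:3])cc1.CC(=O)[C:4]#[CH:9]>>CC(=O)[c:4]1[n:5](-c2ccc(C)cc2)[n:6][n:3][cH:9]1`, the forecaster thought of the acetyl group on C4 straight away. The step drawn here, read from left to right, is a 1,3-dipolar cycloaddition of an azide to an alkyne. Partner A is `Cc1ccc([N:5]=[N+:6]=[N-:3])cc1`, which bears N3, N5 and N6, and partner B is `[CH:9]#[C:4]C(C)=O`, which bears C4 and C9.

I read the drawing before anything else. The azide chain runs N5, N6, N3. N5 carries the aryl ring, and a methyl group sits on the ring atom opposite N5. N6 stands in the middle of the chain with a formal positive charge, and N3 is the terminal atom with a formal negative charge. In the alkyne, C4 bears the acetyl group and C9 bears a hydrogen. Two bonds form: N5-C4 and N3-C9. The drawn product is a ring of five atoms, with the acetyl group and the aryl group on neighbouring ring atoms.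

Now the forecaster's line of thought. The forecaster reasoned that the acetyl group would lower the empty orbital of the alkyne and leave C9 as the electron-poor site. Reasoning that the aryl group would draw the lone pair of N5 into the ring, it mistook N3 for the nucleophilic end, which in an azide is the substituted nitrogen, here N5. It thought the methyl group on the ring would push density back only mildly. From its premise about N3, it inferred that the main orbital contact should run between N3 and C9. It expected N3-C9 to be the shorter of the two forming bonds at the saddle point.

Then the height of the climb. The forecaster judged that the azide would have to bend and lose its linear delocalisation. It expected the acetyl group to help by lowering the acceptor level of the alkyne, but it reasoned that the aryl group on N5 would dampen the donor ability of the azide. The forecaster concluded with a figure for the climb from the complex of the two partners.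

One question remained for it, the look of the saddle point. It reasoned that both forming bonds would still be long there and that the azide would already be bent. The forecaster pictured a central transition state from this balance.

I turn to the calculation. The path has a single stage. The saddle point carries a single imaginary frequency of 422i cm-1.

I take the forming bonds one at a time. The optimised structure has an N3-C9 distance of 2.05 Å at the transition state. The forecast of 2.10 Å for N3-C9 is 0.05 Å longer than the calculated value and counts as a hit. The same structure has an N5-C4 distance of 2.26 Å. The forecast of 2.35 Å for N5-C4 is 0.09 Å longer than the calculated value and counts as a hit.

For scale I look at the end of the path. There I find an N5-C4 distance of 1.37 Å at the product end of the path and an N3-C9 distance of 1.35 Å.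

I turn to the motion across the saddle point. N3-C9 makes up 71% of the stretching of the two forming bonds in the imaginary mode, and N5-C4 makes up 29% of the stretching of the two forming bonds in the imaginary mode.

Lengths alone leave me short of a scale for the bonding, so I fix one now. The bond orders are of Wiberg's kind, in the IAO basis and the charges are IAO charges, at B3LYP-D3(BJ)/def2-SVP. The saddle point shows a bond order of 0.37 for N3-C9 at the transition state and a bond order of 0.23 for N5-C4. The bonds already present in the partners stand at a bond order of 2.09 for N6-N3 and a bond order of 2.48 for C4-C9. N3-C9 has made 26% of its change in bond order, and N5-C4 has made 19% of its change in bond order. The two forming bonds have made 23% of their change in bond order on average. The blind forecast that the transition state would be central does not hold: this is an early transition state.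

Energies are what I still lack. What follows is electronic energy at ωB97M-V/def2-TZVP on geometries from B3LYP-D3(BJ)/def2-SVP in the gas phase, with each barrier counted from the complex of the two partners, wherever nothing else is named.

The orbitals of the two partners come now. The calculation places the HOMO of partner A at -6.2 eV at B3LYP-D3(BJ)/def2-SVP and the LUMO of partner B at -1.8 eV at B3LYP-D3(BJ)/def2-SVP. The gap from the HOMO of partner B to the LUMO of partner A at B3LYP-D3(BJ)/def2-SVP, 6.4 eV, is larger than the gap from the HOMO of partner A to the LUMO of partner B at B3LYP-D3(BJ)/def2-SVP, 4.4 eV. I check the flow of charge between the partners at the saddle point. Partner A has given up 0.03 e of charge at the transition state, and partner B has taken up 0.03 e of charge at the transition state.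

Next I split the cost of reaching the saddle point between the partners. The 19.2 kcal/mol of electronic energy to distort partner A, the 7.2 kcal/mol of electronic energy to distort partner B and the electronic interaction energy of -16.1 kcal/mol between them add up to the barrier of 10.3 kcal/mol in electronic energy above the separated molecules at B3LYP-D3(BJ)/def2-SVP in the gas phase.

I note the whole step as well. It comes with a -66.4 kcal/mol reaction energy between the minima at the two ends of the path, in electronic energy at ωB97M-V/def2-TZVP//B3LYP-D3(BJ)/def2-SVP in the gas phase.

One number remains, and I came for it. The calculation arrives at a barrier that comes to 22.5 kcal/mol above the complex of the two partners, in electronic energy at ωB97M-V/def2-TZVP//B3LYP-D3(BJ)/def2-SVP in the gas phase. The blind forecast of 20.0 kcal/mol for the barrier in electronic energy above the complex of the two partners at ωB97M-V/def2-TZVP//B3LYP-D3(BJ)/def2-SVP in the gas phase lies 2.5 kcal/mol under the calculated value.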